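`CO[c:8]1o[cH:6][cH:9][cH:1]1.C/[CH:7]=[CH:3]/C#N`

Two bonds have to be made here: C8-C3 forms and C6-C7 forms. None is marked as broken. In the furan `CO[c:8]1o[cH:6][cH:9][cH:1]1` the carbon C8 carries the methoxy group and C6, on the other side of the ring oxygen, carries a hydrogen. In the alkene `C/[CH:7]=[CH:3]/C#N` the carbon C3 holds the cyano group and C7 the methyl group.

What happens to the bonds in between? As drawn, C8-C1 drops to a single bond, C9-C6 drops to a single bond and C3-C7 drops to a single bond, while C1-C9 rises to a double bond. The product is `CO[C@:8]12O[C@H:6]([CH:9]=[CH:1]1)[C@H:7](C)[C@H:3]2C#N`, in which the oxygen bridges C8 and C6.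

What does the saddle point look like? The reacting atoms C8, C1, C9, C6, C7 and C3 form a ring of six atoms there, and the approach is exo. The saddle point and the minima on both sides were optimised at B3LYP-D3(BJ)/def2-SVP in the gas phase. Every other level named below is a single point on those geometries.

How high is the barrier of this step, and how does the number depend on the level at which it is evaluated? An energy needs its convention stated once: what follows is electronic energy at B3LYP-D3(BJ)/def2-SVP in the gas phase wherever nothing else is named, with each barrier counted from the separated molecules.

What does leaving out the dispersion term, with another basis set, do to the number? In the calculation, set against B3LYP-D3(BJ)/def2-SVP, B3LYP/6-31G(d)//B3LYP-D3(BJ)/def2-SVP raises the barrier, counted from the separated molecules, by 8.4 kcal/mol, both in electronic energy in the gas phase.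

And what comes of keeping the geometry's own method with the triple-zeta basis set? Here, set against B3LYP-D3(BJ)/def2-SVP, B3LYP-D3(BJ)/def2-TZVP//B3LYP-D3(BJ)/def2-SVP raises the barrier, counted from the separated molecules, by 3.8 kcal/mol, both in electronic energy in the gas phase.

Two levels remain, each with a different density functional. For one of them, set against B3LYP-D3(BJ)/def2-SVP, M06-2X/6-31G(d)//B3LYP-D3(BJ)/def2-SVP raises the barrier, counted from the separated molecules, by 1.7 kcal/mol, both in electronic energy in the gas phase. For the other, set against B3LYP-D3(BJ)/def2-SVP, ωB97X-D/def2-TZVP//B3LYP-D3(BJ)/def2-SVP raises the barrier, counted from the separated molecules, by 6.5 kcal/mol, both in electronic energy in the gas phase.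

Which barriers stand behind these shifts? The geometry's own level yields a barrier of 12.5 kcal/mol in electronic energy above the separated molecules at B3LYP-D3(BJ)/def2-SVP in the gas phase. The single point that comes next in the order has a barrier of 20.9 kcal/mol in electronic energy above the separated molecules at B3LYP/6-31G(d)//B3LYP-D3(BJ)/def2-SVP in the gas phase. With the triple-zeta basis set the calculation finds a barrier of 16.3 kcal/mol in electronic energy above the separated molecules at B3LYP-D3(BJ)/def2-TZVP//B3LYP-D3(BJ)/def2-SVP in the gas phase. Then comes a barrier of 14.2 kcal/mol in electronic energy above the separated molecules at M06-2X/6-31G(d)//B3LYP-D3(BJ)/def2-SVP in the gas phase. The list of barriers closes with a barrier of 18.9 kcal/mol in electronic energy above the separated molecules at ωB97X-D/def2-TZVP//B3LYP-D3(BJ)/def2-SVP in the gas phase.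

Where does the product lie relative to the two starting molecules? The optimisation level has a -9.2 kcal/mol reaction energy in electronic energy between the separate, relaxed molecules of the two sides at B3LYP-D3(BJ)/def2-SVP in the gas phase. In the same order of levels, the computed values are a -2.1 kcal/mol reaction energy in electronic energy between the separate, relaxed molecules of the two sides at B3LYP/6-31G(d)//B3LYP-D3(BJ)/def2-SVP in the gas phase and a -4.3 kcal/mol reaction energy in electronic energy between the separate, relaxed molecules of the two sides at B3LYP-D3(BJ)/def2-TZVP//B3LYP-D3(BJ)/def2-SVP in the gas phase. The remaining two single points show a -15.9 kcal/mol reaction energy in electronic energy between the separate, relaxed molecules of the two sides at M06-2X/6-31G(d)//B3LYP-D3(BJ)/def2-SVP in the gas phase and a -10.7 kcal/mol reaction energy in electronic energy between the separate, relaxed molecules of the two sides at ωB97X-D/def2-TZVP//B3LYP-D3(BJ)/def2-SVP in the gas phase.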